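`COC(=O)[C:7]#[N+:6][S-:4].C1CC[C:8](=[O:1])C1`

Start with the drawing. C7 carries the methyl ester group and is triple-bonded to N6, which has the formal plus charge; S4 hangs on N6 at the end of the chain and has the formal minus charge. On the partner, C8 is the carbonyl carbon of cyclopentanone, flanked by two ring methylene groups and double-bonded to O1. The step as drawn: `COC(=O)[C:7]#[N+:6][S-:4].C1CC[C:8](=[O:1])C1>>COC(=O)[C:7]1=[N:6][S:4][O:1][C:8]12CCCC2`.

Reading across, two bonds form, C7-C8 and S4-O1. C8-O1 drops to a single bond, and C7-N6 is drawn triple on the left and double on the right. The product carries a five-membered ring that shares one carbon with the cyclopentane ring. As drawn, from left to right, this step is a 1,3-dipolar cycloaddition of a nitrile sulfide to a carbonyl group. This way round is one of two ways in which these two partners could add; calculation alone does not settle which way such partners take in an experiment.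

The saddle point and the minima on both sides were optimised at B3LYP-D3(BJ)/def2-SVP; every other level here is a single point on those geometries. How high is the barrier at the geometry's own level? What does each single point give on those same structures, and how far does each lie from the first value?

Unless something else is named, an energy here is an electronic energy at B3LYP-D3(BJ)/def2-SVP in the gas phase and a barrier is counted from the separated molecules. For this step the calculation finds a barrier of 17.5 kcal/mol above the separated molecules, in electronic energy at B3LYP-D3(BJ)/def2-SVP in the gas phase. The two ends of the step are separated by a -17.9 kcal/mol reaction energy between the separate, relaxed molecules of the two sides, in electronic energy at B3LYP-D3(BJ)/def2-SVP in the gas phase.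

Same functional, another basis set: B3LYP-D3(BJ)/6-31G(d). This single point yields a barrier of 17.6 kcal/mol above the separated molecules, in electronic energy at B3LYP-D3(BJ)/6-31G(d)//B3LYP-D3(BJ)/def2-SVP in the gas phase. Beside it stands a -19.2 kcal/mol reaction energy between the separate, relaxed molecules of the two sides, in electronic energy at B3LYP-D3(BJ)/6-31G(d)//B3LYP-D3(BJ)/def2-SVP in the gas phase. In electronic energy in the gas phase, the change from B3LYP-D3(BJ)/def2-SVP to B3LYP-D3(BJ)/6-31G(d)//B3LYP-D3(BJ)/def2-SVP moves the barrier, counted from the separated molecules, by 0.1 kcal/mol: the two values count as about the same.

Now functional and basis set both change, with M06-2X/6-311+G(d,p). Here the computed result is a barrier of 22.7 kcal/mol above the separated molecules, in electronic energy at M06-2X/6-311+G(d,p)//B3LYP-D3(BJ)/def2-SVP in the gas phase. For the two ends of the step, the entry is a -21.8 kcal/mol reaction energy between the separate, relaxed molecules of the two sides, in electronic energy at M06-2X/6-311+G(d,p)//B3LYP-D3(BJ)/def2-SVP in the gas phase. In electronic energy in the gas phase, the change from B3LYP-D3(BJ)/def2-SVP to M06-2X/6-311+G(d,p)//B3LYP-D3(BJ)/def2-SVP raises the barrier, counted from the separated molecules, by 5.2 kcal/mol. Outside that comparison, for steps of this kind the more reliable ωB97M-V/def2-TZVP puts the reaction energy about 8 kcal/mol lower than M06-2X/6-311+G(d,p) does, which would make it about -30 kcal/mol for this step. ωB97M-V/def2-TZVP also gives this step a barrier of 21.6 kcal/mol, though there it is not clearly the better level.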